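`[OH+]=C([CH:3]=[CH2:2])/[C:4](F)=[CH:8]/c1ccccc1`

Which bonds have to be made and broken between C2, C3, C4 and C8 is read from the reaction as drawn: `[OH+]=C([CH:3]=[CH2:2])/[C:4](F)=[CH:8]/c1ccccc1>>OC1=[C:4](F)[C@H:8](c2ccccc2)[CH2:2][CH+:3]1`. As drawn, from left to right, this step is a Nazarov cyclisation.

The reactant is an open-chain cation with five carbons in its chain. Its central carbon bears no label. That carbon carries an oxygen by a double bond, and the oxygen holds one hydrogen and the formal positive charge. On one side of the central carbon stands a vinyl group: C3 is attached to the central carbon and bears one hydrogen, and C2 is the methylene end. On the other side stands a substituted alkene: C4 is attached to the central carbon and bears a fluorine, while C8 bears one hydrogen and a phenyl group. C2 and C8 are the two ends of the chain.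

The new bond is C2-C8, and it closes a five-membered ring of C2, C3, the central carbon, C4 and C8. C2-C3 drops to a single bond. C4-C8 drops to a single bond. No bond in the chain is cut, and the fluorine and the phenyl group stay on their carbons.

The product is a cyclic cation. Its oxygen is now a neutral hydroxyl group on the former carbonyl carbon, and a new double bond joins that carbon to C4, which keeps its fluorine. C8 is now a stereocentre, drawn with one configuration, bearing hydrogen and phenyl. C2 is a ring methylene group, and C3 bears one hydrogen and the formal positive charge.

Gas phase, electronic energies, barriers from the reactant at its lowest located minimum; the geometries come from B3LYP-D3(BJ)/def2-SVP. 26.2 kcal/mol at B3LYP-D3(BJ)/def2-SVP, 21.8 kcal/mol at ωB97M-V/def2-TZVP: this step's barrier moves by -4.4 kcal/mol between the two. That move has a median of -1.2 kcal/mol in its class (130 steps computed alike) and runs from -3.5 kcal/mol to +0.6 kcal/mol in eight of ten: this step lies under the lower end of that span. What to allow for on a next step of this class computed alike: 2.3 kcal/mol around the barrier at B3LYP-D3(BJ)/def2-SVP with the class's median added, as in eight of ten or more of these steps. This step's own sum, 25.0 kcal/mol, misses its barrier at ωB97M-V/def2-TZVP by 3.2 kcal/mol: more than the allowance; taken as it is, the barrier at B3LYP-D3(BJ)/def2-SVP misses that at ωB97M-V/def2-TZVP by 4.4 kcal/mol; this step is itself among the 130 steps counted.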